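Exam question: trace the reaction `C[N-:6][N+:7]#[C:1]c1ccc(F)cc1.c1coc([CH:4]=[O:5])n1>>C[N:6]1[N:7]=[C:1](c2ccc(F)cc2)[O:5][C@H:4]1c1ncco1` along its path, and say where the transition state lies and how high it stands.

At the reactant end, every bond stands as drawn on the left of the arrow. The step drawn here, read from left to right, is a 1,3-dipolar cycloaddition of a nitrile imine to a carbonyl group. In `C[N-:6][N+:7]#[C:1]c1ccc(F)cc1`, N6 carries a methyl group and a formal negative charge, and N7 carries a formal positive charge. N7 is joined to C1 by a triple bond, and C1 bears a benzene ring with a fluorine atom opposite the point of attachment. In `[O:5]=[CH:4]c1ncco1`, C4 carries one hydrogen, a double bond to O5 and a five-membered ring that holds one oxygen and one nitrogen.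

Drawn on the right, `C[N:6]1[N:7]=[C:1](c2ccc(F)cc2)[O:5][C@H:4]1c1ncco1` has a new five-membered ring made of N6, N7, C1, O5 and C4, so C1 and N6 are each bonded to an atom of the former carbonyl group. Two bonds form, C1-O5 and N6-C4. O5-C4 drops to a single bond. C1-N7 is drawn triple on the left and double on the right, and the formal charges on N6 and N7 are gone on the right. C4 keeps its hydrogen and its ring, C1 keeps its ring, and N6 keeps its methyl group.

What is open is how high the path climbs and where on it the transition state lies. Unless something else is named, an energy here is an electronic energy at B3LYP-D3(BJ)/def2-SVP in the gas phase and a barrier is counted from the complex of the two partners. The bond orders are of Wiberg's kind, in the IAO basis.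

The pairs to watch are C1 with O5 and N6 with C4. In the calculation, once 2% of the stretch of the path in which the bonds change lies behind, the electronic energy at B3LYP-D3(BJ)/def2-SVP in the gas phase has come to 3.4 kcal/mol above the complex of the two partners; C1-O5 measures 2.73 Å (bond order 0.03), N6-C4 measures 2.56 Å (0.09).

Where does the transition state lie? The transition state comes at 50% of the stretch of the path in which the bonds change. How high does it stand? The computed climb to it is a 7.9 kcal/mol barrier above the complex of the two partners, in electronic energy at B3LYP-D3(BJ)/def2-SVP in the gas phase, beside a 6.2 kcal/mol barrier above the complex of the two partners, in electronic energy at ωB97M-V/def2-TZVP//B3LYP-D3(BJ)/def2-SVP in the gas phase. How far have the bond changes come at that point? Judged by how far the bond changes have come at the transition state, 27% on average (under 40% early, over 60% late), the transition state is early; the per cent of the stretch says where it lies on the way, which is another measure. Along the path the bonds change in one stage.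

Where on the stretch is each of the two new bonds half changed? C1-O5 is half changed at 69% of the stretch of the path in which the bonds change, and N6-C4 is half changed at 63% of that stretch.

Next on the path, look again at C1, O5, N6 and C4. In the computed path, once 75% of the stretch of the path in which the bonds change lies behind, the electronic energy at B3LYP-D3(BJ)/def2-SVP in the gas phase has come to 3.5 kcal/mol below the complex of the two partners; C1-O5 measures 1.81 Å (bond order 0.61), N6-C4 measures 1.81 Å (0.68).

The point at 75% of that stretch is not the path's end: its energy stands 38.8 kcal/mol above the minimum at the product end of the path. The calculation gives a -42.3 kcal/mol reaction energy between the minima at the two ends of the path, in electronic energy at B3LYP-D3(BJ)/def2-SVP in the gas phase. For steps much like this one the more reliable ωB97M-V/def2-TZVP puts the reaction energy about 10 kcal/mol lower than B3LYP-D3(BJ)/def2-SVP does, which would make it about -52 kcal/mol for this step.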